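`CC(=O)[C:6]#[N+:8][O-:3].C1CC1[C:9]#[CH:5]`

Which bonds are new, and which are gone, when this nitrile oxide meets this alkyne?

An acetyl group sits on C6 and a cyclopropyl group sits on C9 in the reaction as drawn: `CC(=O)[C:6]#[N+:8][O-:3].C1CC1[C:9]#[CH:5]>>CC(=O)[c:6]1[n:8][o:3][cH:5][c:9]1C1CC1`.

The step drawn here, read from left to right, is a 1,3-dipolar cycloaddition of a nitrile oxide to an alkyne.

The molecule `CC(=O)[C:6]#[N+:8][O-:3]` is the nitrile oxide: C6 carries the acetyl group and a triple bond to N8, N8 bears a formal positive charge, and O3, bonded to N8, bears a formal negative charge. Its partner `[CH:5]#[C:9]C1CC1` is the alkyne: C9 carries the cyclopropyl group, C5 carries one hydrogen, and a triple bond joins the two. The product `CC(=O)[c:6]1[n:8][o:3][cH:5][c:9]1C1CC1` is one neutral molecule with a five-membered ring of C6, N8, O3, C5 and C9. Two bonds are new there: C6-C9 forms between the carbon with the acetyl group and the carbon with the cyclopropyl group, and O3-C5 forms between the oxygen and the carbon with the hydrogen. Both triple bonds are gone: C6-N8 and C9-C5 are each drawn as double bonds in the ring. The formal charges on N8 and O3 are gone as well.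

Each reaction energy is taken between the separate, relaxed molecules of the two sides; all energies are electronic energies in the gas phase; the geometries come from B3LYP-D3(BJ)/def2-SVP and stay the same at both levels.

At B3LYP-D3(BJ)/def2-SVP this step's reaction energy is -82.8 kcal/mol; at ωB97M-V/def2-TZVP it is -86.0 kcal/mol: the reaction energy shifts by -3.2 kcal/mol.

Within the class, over 231 counted steps, the shift has its median at -3.5 kcal/mol; -4.5 kcal/mol to -2.6 kcal/mol holds eight of ten; this step is among those counted and lies inside that span.

As to a further step of the class, its reaction energy at B3LYP-D3(BJ)/def2-SVP less 3.5 kcal/mol stands for the one at ωB97M-V/def2-TZVP; 1.0 kcal/mol is the margin, as far as that span reaches from the median; the margin tells how well the one level can stand in for the other in this class, not how accurate either is.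

Worked on this step, -82.8 kcal/mol less 3.5 kcal/mol makes -86.3 kcal/mol; the calculation at ωB97M-V/def2-TZVP has -86.0 kcal/mol, 0.3 kcal/mol away, inside the margin.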